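Which groups sit on or next to the reacting atoms in `CC(C)C[C@H:8](C)[C:2](=O)[CH:1]=[N+:9]=[N-:3]>>CC(C)C[C@H:8](C)[CH:1]=[C:2]=O.[N:9]#[N:3]`? As drawn, from left to right, this step is a Wolff rearrangement.

The reactant `CC(C)C[C@H:8](C)[C:2](=O)[CH:1]=[N+:9]=[N-:3]` is an alpha-diazo ketone. Its carbonyl carbon C2 bears the oxygen and two carbon neighbours, C1 and C8. C1 carries one hydrogen and is doubly bonded to N9, which has a formal positive charge. N9 is in turn doubly bonded to the terminal N3, which has a formal negative charge. C8 is a stereocentre: besides C2 it bears a hydrogen, a methyl group and an isobutyl group.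

Which bonds are lost? C8-C2 breaks, and C1-N9 breaks. The carbonyl carbon is thereby parted from its alkyl group, and C1 from the nitrogen pair.

What becomes of the nitrogen pair? N9-N3 rises to a triple bond, and the two atoms leave as `N#N`, a neutral molecule in which both formal charges are gone.

Which groups stay untouched? The hydrogen on C1, the carbonyl oxygen, and the methyl and isobutyl groups on C8 keep their bonds to those atoms.

What is new in the carbon product? `CC(C)C[C@H:8](C)[CH:1]=[C:2]=O` is a ketene. The new bond C8-C1 forms, and C2-C1 rises to a double bond. C1 now bears C8 and its hydrogen, while C2 bears the oxygen and C1 alone. The stereocentre at C8 is drawn in the same sense, with C1 standing where C2 stood.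

Counted from the reactant at its lowest located minimum: electronic energies, gas phase, geometries from B3LYP-D3(BJ)/def2-SVP throughout. This step's barrier is 41.9 kcal/mol at B3LYP/def2-SVP and 42.6 kcal/mol at B3LYP-D3(BJ)/def2-SVP: it moves by +0.7 kcal/mol. Over 97 steps of the class, computed alike, that change has a median of 0.0 kcal/mol; its middle eight tenths run from -0.7 kcal/mol to +0.8 kcal/mol: this step lies inside that span. The class's median move, 0.0 kcal/mol, is small: what counts on a next step of this class computed alike is the allowance: the barrier at B3LYP/def2-SVP with the median added came within 0.8 kcal/mol of the barrier at B3LYP-D3(BJ)/def2-SVP in eight of ten or more of these steps. Tried on this step: 41.9 kcal/mol expected, 42.6 kcal/mol found at B3LYP-D3(BJ)/def2-SVP: off by 0.7 kcal/mol, inside the allowance. This step's barrier is better taken from ωB97M-V/def2-TZVP, which on the same geometries gives 32.7 kcal/mol.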